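One group separates the two structures: `C[C:6]1=[C:2](C2CCCC2)[CH2:7][S:1](=O)(=O)[CH2:4]1` carries a cyclopentyl group on C2, and `C[C:6]1=[C:2](F)[CH2:7][S:1](=O)(=O)[CH2:4]1` carries a fluoro group on that same atom. Everything else is shared, the methyl group on C6 included. Both molecules are five-membered rings. The step takes each of them apart into sulfur dioxide and a diene, as `C[C:6]1=[C:2](C2CCCC2)[CH2:7][S:1](=O)(=O)[CH2:4]1>>C[C:6]([C:2](C1CCCC1)=[CH2:7])=[CH2:4].O=[S:1]=O` spells out for the cyclopentyl member.

Where does the exchanged group stand relative to the reacting atoms? Two bonds break, C7-S1 and C4-S1. In the same step C7-C2 rises to a double bond, C6-C4 rises to a double bond and C2-C6 drops to a single bond. C2 keeps all three of its neighbours and is bonded directly to C7, one of the two carbons that part from S1. C4, the other one, is reached from C2 through C6.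

That leaves several things to establish. Does the exchange on C2 alter the barrier at all, and by how much? Does its mark show at the neighbouring C7, at the distant C4, or at neither? Does the step end at the same energy?

The barrier has to be settled before anything else. Unless something else is named, an energy here is an electronic energy at ωB97M-V/def2-TZVP on geometries from B3LYP-D3(BJ)/def2-SVP in the gas phase, and a barrier is counted from the reactant at its lowest located minimum. Between the two structures, going from the fluoro member to the cyclopentyl member raises the barrier in electronic energy above the reactant at its lowest located minimum at ωB97M-V/def2-TZVP//B3LYP-D3(BJ)/def2-SVP in the gas phase by 2.2 kcal/mol, from 33.9 kcal/mol to 36.1 kcal/mol.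

A barrier is one number for a whole step. To see inside the step, each transition state has to be examined one bond at a time. The bond orders are of Wiberg's kind, in the IAO basis and the charges are IAO charges, at B3LYP-D3(BJ)/def2-SVP.

The bond beside the changed group is C7-S1, and a sceptic asks how far it has gone in each member, and what the charge on the distant C4 is doing. Here the two members are about the same in the share of its change in bond order that C7-S1 has made and the charge on C4, all at the transition state.

Then comes C4-S1, the bond reached through C6. How far has it come in each member? The share of its change in bond order that C4-S1 has made at the transition state of the fluoro member, 56%, is smaller than that at the transition state of the cyclopentyl member, 63%.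

Charge needs checking too, at the carbon beside the group and at the sulfur that both carbons are leaving. The charge on C7 at the transition state of the cyclopentyl member, -0.35 e, is more positive than that at the transition state of the fluoro member, -0.39 e, and the charge on S1 at the transition state of the cyclopentyl member, 1.51 e, is more negative than that at the transition state of the fluoro member, 1.54 e.

Where on the path does each saddle point stand? The transition state is central in both members.

The end of the step still has to be known: each side finishes as sulfur dioxide and a diene that bears the group on C2. The reaction energy in electronic energy between the separate, relaxed molecules of the two sides at ωB97M-V/def2-TZVP//B3LYP-D3(BJ)/def2-SVP in the gas phase for the fluoro member, 15.1 kcal/mol, is lower than that for the cyclopentyl member, 20.8 kcal/mol.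

One check remains: does the effect on the barrier hang on the method used for the energies? The geometries come with energies of their own, and there the barrier in electronic energy above the reactant at its lowest located minimum at B3LYP-D3(BJ)/def2-SVP in the gas phase for the cyclopentyl member, 21.1 kcal/mol, is higher than that for the fluoro member, 20.0 kcal/mol.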